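Two bonds have to be broken in `C[C@:8]12[CH:7]=[CH:1][C@H:9]([CH2:3][CH2:11]1)[C:4](C#N)=[C:10]2C#N>>C[c:8]1[cH:7][cH:1][cH:9][c:4](C#N)[c:10]1C#N.[CH2:3]=[CH2:11]`, C8-C11 and C9-C3, and none has to be made. The step drawn here, read from left to right, is a retro-Diels-Alder loss of an alkene from a bicyclooctadiene to an arene. The reactant is a bicyclic diene in which the bridgehead atoms C8 and C9 are linked by three bridges of two carbons each. One bridge is the alkene C7-C1, with a hydrogen on each carbon. The second is the alkene C4-C10, where each carbon bears a cyano group, with C10 bonded to C8 and C4 bonded to C9. The third is the saturated bridge of the methylene carbons C3 and C11, with C11 bonded to C8 and C3 bonded to C9. C8 carries a methyl group and C9 a hydrogen. The third bridge becomes ethene, `[CH2:3]=[CH2:11]`, and C3-C11 rises to a double bond. The six atoms C8, C7, C1, C9, C4 and C10 make up the ring of the arene `C[c:8]1[cH:7][cH:1][cH:9][c:4](C#N)[c:10]1C#N`, in which C8-C7, C8-C10, C1-C9 and C9-C4 gain double-bond character. The drawn double bonds C7-C1 and C4-C10 of the reactant become ring bonds of the arene. No structure was relaxed in a solvent model: each such model acts on the gas-phase geometries as they are; as its zero a barrier has the reactant at its lowest located minimum; all barriers rest on electronic energies from B3LYP-D3(BJ)/def2-SVP. In the gas phase this step's barrier is 29.0 kcal/mol; in a conductor-like polarizable continuum model of toluene it is 28.5 kcal/mol, a shift of -0.5 kcal/mol with the change of medium. In the class as counted, 158 steps, eight of ten shifts lie from -0.6 kcal/mol to -0.1 kcal/mol, around a median of -0.4 kcal/mol; this step is one of the counted; it lies within that span. Turning to a further step of this class, take 0.4 kcal/mol off the value in the gas phase, and the result estimates that step's barrier in the conductor-like model of toluene, the margin being 0.3 kcal/mol, the span's greatest distance from the median; the margin tells how well the one medium's barrier can stand in for the other's, nothing on the continuum model's accuracy; at 0.3 kcal/mol the margin is over half of the median's 0.4 kcal/mol: the rule says which way the barrier shifts rather than how far. On the present step 29.0 kcal/mol less 0.4 kcal/mol comes out at 28.6 kcal/mol, and the calculation in the conductor-like model of toluene has 28.5 kcal/mol; the two lie 0.1 kcal/mol apart, inside the margin; without the 0.4 kcal/mol of the rule the gap is 0.5 kcal/mol.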